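Picture yourself, class, with only this reaction in front of you: `C[C:3](=[CH2:6])[CH2:2][C:1](C)(NO)[CH3:5]>>C[C:3]([CH3:6])=[CH2:2].C[C:1](NO)=[CH2:5]`. The forecaster thought at once of a retro-ene fragmentation. Now read the drawing with me. What does C1 carry? It carries a methyl group, the hydroxylamino group, the methyl carbon C5 and the methylene carbon C2. C2 links C1 to C3, and C3 bears a further methyl group and the double bond to the terminal carbon C6. H5 is bonded to C5. Which bonds must change? C6-H5 forms, C5-H5 breaks and C1-C2 breaks. C1-C5 rises to a double bond, C3-C2 rises to a double bond, and C6-C3 drops to a single bond. At the transition state the reacting atoms C1, C2, C3, C6, H5 and C5 form a ring of six atoms.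

What would the forecaster make of the barrier? The forecaster reasoned that the hydroxylamino nitrogen would feed electron density into the growing C1-C5 double bond. It expected this to ease the departure of C2. The forecaster thought that the methyl group on C3 would help C6 accept the hydrogen. These effects should bring the barrier beneath that of a plain hydrocarbon fragmentation. The forecaster reasoned that the step would still stay strongly uphill, since it would turn one molecule into two and trade a strong carbon-carbon sigma bond for a pi bond. The forecaster judged that these opposing effects would fix a definite figure for the barrier.

And the hydrogen in flight? The forecaster assumed that the two carbon-hydrogen distances would be nearly equal. It expected the bond being broken to be slightly shorter than the one being formed. The forecaster expected H5 to stand roughly halfway between C5 and C6. It reasoned that the uphill balance and the push from the nitrogen would make the transition state central.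

Now to the calculation. How high is the climb? The level is M06-2X/def2-TZVP//B3LYP-D3(BJ)/def2-SVP in the gas phase and the energies are given in electronic energy, unless something else is named; a barrier is counted from the minimum at the reactant end of the path. The step comes out with a 60.6 kcal/mol barrier in electronic energy above the minimum at the reactant end of the path at M06-2X/def2-TZVP//B3LYP-D3(BJ)/def2-SVP in the gas phase. The blind forecast of 43.0 kcal/mol for the barrier in electronic energy above the minimum at the reactant end of the path at M06-2X/def2-TZVP//B3LYP-D3(BJ)/def2-SVP in the gas phase lies 17.6 kcal/mol under the calculated value. The step as a whole carries a reaction energy in electronic energy between the minima at the two ends of the path at M06-2X/def2-TZVP//B3LYP-D3(BJ)/def2-SVP in the gas phase that comes to 17.2 kcal/mol.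

Now look at the saddle point itself. Where has H5 gone? Take C5-H5: the reactant has a C5-H5 distance of 1.10 Å at the reactant end of the path, and the optimised saddle point has a C5-H5 distance of 1.44 Å at the transition state. The forecast of 1.38 Å for C5-H5 is 0.06 Å shorter than the calculated value and counts as a hit. Across the hydrogen, the computed structure has a C6-H5 distance of 1.34 Å. The forecast of 1.42 Å for C6-H5 is 0.08 Å longer than the calculated value and counts as a hit. At the other end of the path, the same bond has a C6-H5 distance of 1.10 Å at the product end of the path. C6-H5 at the transition state, 1.34 Å, is shorter than C5-H5, 1.44 Å. The forecast that the bond being broken would be the shorter of the two does not hold.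

And the carbon-carbon bond that breaks? For C1-C2 the path runs from a C1-C2 distance of 1.55 Å at the reactant end of the path to a C1-C2 distance of 2.18 Å at the transition state.

How far have the bonds come? Charges are IAO charges and bond orders are Wiberg bond orders in the IAO basis, at B3LYP-D3(BJ)/def2-SVP. The new bond to hydrogen shows a bond order of 0.50 for C6-H5 at the transition state. The bond order of C5-H5 at the transition state, 0.42, and that of C1-C2, 0.40, are about the same. The carbon skeleton shows a bond order of 1.38 for C1-C5 at the transition state, a bond order of 1.48 for C3-C2 and a bond order of 1.32 for C6-C3. C6-H5 stands at 53% of its change in bond order, while C5-H5 stands at 56% of its change in bond order. C1-C2 stands at 58% of its change in bond order. On average the three forming and breaking bonds stand at 56% of their change in bond order. C6-H5, C5-H5 and C1-C2 are about equally far along at the transition state, with a synchronicity of 0.98 at the transition state. The path has a single stage.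

And the look of the saddle point as a whole? The blind forecast that the transition state would be central holds: the saddle point is central.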